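Which bonds change when a nitrile ylide bearing a phenyl group meets an alkyne bearing a methyl group and a cyanomethyl group, and how high is the barrier of that step? The groups at the reacting atoms stand in the reaction as drawn: `c1ccc([C:1]#[N+:6][CH2-:9])cc1.C[C:7]#[C:4]CC#N>>C[C:7]1=[C:4](CC#N)[CH2:9][N:6]=[C:1]1c1ccccc1`. The step drawn here, read from left to right, is a 1,3-dipolar cycloaddition of a nitrile ylide to an alkyne. In the ylide, the three-atom chain runs C1, N6, C9. C1 carries the phenyl ring and is joined to N6 by a triple bond. N6 bears the formal positive charge. C9 is a methylene end with two hydrogens, and it bears the formal negative charge. In the alkyne, the triple bond joins C7 and C4. C7 carries a methyl group. C4 carries a methylene that bears a cyano group. Two bonds form: C1-C7 joins the phenyl-bearing end of the ylide to the methyl-bearing carbon, and C9-C4 joins the methylene end to the carbon with the cyanomethyl group. C7-C4, a triple bond in the alkyne, is a double bond in the product, and the carbon-nitrogen triple bond of the ylide is a double bond there too. The product is a neutral molecule. The new ring has five members, C1, N6, C9, C4 and C7, and it holds both of these double bonds. Barriers from the separated molecules, in electronic energy, in the gas phase, on geometries optimised at B3LYP-D3(BJ)/def2-SVP. At B3LYP-D3(BJ)/def2-SVP this step's barrier is 6.3 kcal/mol, at B3LYP-D3(BJ)/def2-TZVP 7.9 kcal/mol: a move by +1.6 kcal/mol. The median move among 415 steps of its class computed alike is +1.6 kcal/mol; eight of ten moves range from +1.3 kcal/mol to +2.2 kcal/mol: this step lies inside that span. The B3LYP-D3(BJ)/def2-TZVP barrier of a next step computed alike is estimated from its B3LYP-D3(BJ)/def2-SVP barrier by adding the class's median, and 0.6 kcal/mol is the allowance: eight of ten or more of the steps counted came within the allowance. This step's own barriers, 6.3 kcal/mol at B3LYP-D3(BJ)/def2-SVP and 7.9 kcal/mol at B3LYP-D3(BJ)/def2-TZVP, differ by 1.6 kcal/mol; adding the median gives 7.9 kcal/mol and leaves 0.0 kcal/mol: within the allowance. This step is one of the 415 steps counted.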